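`C[C:7]1(C)[CH:9](O)[CH:8]1[C:3](=O)O`

Can you walk me through how the acid group gets from C8 over to C7 as this ring opens?

Gladly, and we will take it slowly. Look at the bonds that have to be made and broken in `C[C:7]1(C)[CH:9](O)[CH:8]1[C:3](=O)O>>C[C:7](C)([C:3](=O)O)/[CH:8]=[CH:9]\O`: C7-C3 forms, and C7-C9 and C8-C3 break. C9-C8 rises to a double bond. Now read the left side with care. C7, C8 and C9 make a three-membered ring. C7 carries the two methyl groups, C9 carries the hydroxyl group, and C8 carries the carboxylic acid group, whose carbon is C3. On the right side the ring is gone. C7 still has both methyl groups and still sits on C8, and it now holds C3 as well. C9 keeps its hydroxyl group. Count the carbon neighbours of C3 on each side: on the left it is C8, on the right it is C7. That is the whole change you asked about, drawn in two structures, and the drawings leave the path between them open.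

So let us walk along that path with the calculation. The level is B3LYP-D3(BJ)/def2-SVP in the gas phase and the energies are given in electronic energy, unless something else is named; a barrier is counted from the minimum at the reactant end of the path. By bond order is meant the Wiberg bond order in the IAO basis.

Keep your eye on C3 and its two carbon partners, C7 and C8, and on C9 at the far side of the ring. 24% into the stretch of the path in which the bonds change, the electronic energy at B3LYP-D3(BJ)/def2-SVP in the gas phase stands at 54.4 kcal/mol above the minimum at the reactant end of the path; C7-C3 is 2.14 Å long (bond order 0.13), C7-C9 is 1.98 Å long (0.68), C8-C3 is 1.46 Å long (0.98).

C3 has to leave C8 and reach C7, and somewhere on that way stands the transition state. Where on the path does it lie? The transition state lies at 60% of the stretch of the path in which the bonds change. And how high does it stand? The calculation gives a barrier of 79.9 kcal/mol in electronic energy above the minimum at the reactant end of the path at B3LYP-D3(BJ)/def2-SVP in the gas phase. Beside that stands a barrier of 79.9 kcal/mol in electronic energy above the minimum at the reactant end of the path at ωB97M-V/def2-TZVP//B3LYP-D3(BJ)/def2-SVP in the gas phase. How much of the change in bond order has been made at that point? The three forming and breaking bonds have made 53% of their change in bond order at the transition state, on average: by that measure (under 40% early, over 60% late) it is central; where it lies on the way, in per cent of the stretch, is another measure.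

Now your question about the moving group comes down to timing. Do the three bonds change together, or one after the other? Along the path C8-C3 lags behind C7-C3, and along the path C8-C3 lags behind C7-C9. Each bond has its own mark: C7-C3 is half changed at 49% of the stretch of the path in which the bonds change, C7-C9 is half changed at 46% of that stretch, and C8-C3 is half changed at 79% of that stretch. The path runs in one stage.

Look once more at C8-C3, the link that C3 still has to give up, and at C7-C9. 97% into the stretch of the path in which the bonds change, the electronic energy at B3LYP-D3(BJ)/def2-SVP in the gas phase stands at 37.1 kcal/mol above the minimum at the reactant end of the path; C7-C3 is 1.48 Å long (bond order 0.95), C7-C9 is 2.51 Å long (0.02), C8-C3 is 1.93 Å long (0.21). At 97% of that stretch the path is not yet at its end: the energy there lies 42.9 kcal/mol above the minimum at the product end of the path. The calculation gives a reaction energy of -5.8 kcal/mol in electronic energy between the minima at the two ends of the path at B3LYP-D3(BJ)/def2-SVP in the gas phase.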